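What sits on the reacting atoms of `C/[C:4]([C:8](=[O:9])[NH:2]C)=[C:5](/C)N>>C[C:4](=[C:8]=[O:9])[C:5](C)(N)[NH:2]C`? On the left of the arrow, C8 is the carbonyl carbon of an amide: it carries O9 and N2, and N2 bears one methyl group and one hydrogen. C8 is attached to C4, which bears a methyl group and is drawn double to C5. C5 bears a second methyl group and an amino group. The amide nitrogen and the amino group therefore stand at the two ends of the chain C8, C4, C5, with the amino group directly on C5.

Its class: steps of two public data sets, computed anew, in which bonds between the same elements form, break and change their order in the same pattern.

Which bonds change? N2 parts from C8 and attaches to C5: N2-C8 breaks and N2-C5 forms, in the same step. C4-C5 drops to a single bond, and C8-C4 rises to a double bond. C8-O9 is drawn double on both sides of the arrow. As drawn, the hydrogen on N2 stays on N2, the amino group stays on C5, and each methyl group stays on its atom. One neutral molecule goes over into one neutral molecule, and neither contains a ring as drawn.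

What do the reacting atoms form at the saddle point? N2, C8, C4 and C5 make up a four-membered ring there, and O9 lies outside it, with C8-O9 outside as well.

What is new in the product, `C[NH:2][C:5](C)(N)[C:4](C)=[C:8]=[O:9]`? It is a ketene: C8 now has two neighbours, C4 and O9. C5 is now a saturated carbon that holds both nitrogens, its methyl group and C4.

Geometries from B3LYP-D3(BJ)/def2-SVP; on them electronic energies in the gas phase, barriers from the minimum at the reactant end of the path. At M06-2X/def2-TZVP this step's barrier is 45.4 kcal/mol, at ωB97M-V/def2-TZVP 43.6 kcal/mol: a move by -1.8 kcal/mol. Eight of ten of the 181 steps of its class computed alike show a move between -2.2 kcal/mol and -0.9 kcal/mol, with a median of -1.5 kcal/mol: this step lies inside that span. Add the class's median to a barrier at M06-2X/def2-TZVP: in eight of ten or more of these steps the sum lay within 0.7 kcal/mol of the barrier at ωB97M-V/def2-TZVP; on a next step of the class allow for as much. This step's own sum, 43.9 kcal/mol, misses its barrier at ωB97M-V/def2-TZVP by 0.3 kcal/mol: within the allowance; without the median added the miss is 1.8 kcal/mol; this step is itself among the 181 steps counted.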